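Which bonds change in this step, and how high is its barrier? Start with what stands at the reacting atoms in the drawing: `CC(C)(c1ccc(C#N)cc1)[CH:7]=[O+:3][BH3-:9]>>CC(C)(c1ccc(C#N)cc1)[CH2:7][O:3][BH2:9]`. The step drawn here, read from left to right, is a hydride shift from boron to carbon in the Lewis adduct of a borane and a carbonyl compound.

Read the left side atom by atom. C7 is the carbonyl carbon. It bears one hydrogen, a double bond to O3 and a single bond to a neighbouring carbon. That neighbouring carbon carries no hydrogen: its four bonds go to C7, to two methyl groups and to a benzene ring, and the ring has a cyano group in the para position. O3 has two neighbours, C7 and B9, and it carries a formal positive charge. B9 carries the matching formal negative charge and bears three hydrogens, one of them named H9. The reactant as a whole is neutral. In the drawing, the path from H9 to C7 runs through B9 and O3.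

Now the changes. The H9-C7 bond forms and the B9-H9 bond breaks, which passes H9 from boron to carbon. C7-O3 drops to a single bond. B9-O3 is drawn as a single bond on both sides of the arrow. The methyl groups, the benzene ring and the cyano group take part in none of these changes.

New in the product is the hydrogen on C7, which now bears two hydrogens, while B9 bears two and both formal charges are gone.

Barriers from the reactant at its lowest located minimum, in electronic energy, in the gas phase, on geometries optimised at B3LYP-D3(BJ)/def2-SVP. This step's barrier is 14.8 kcal/mol at B3LYP-D3(BJ)/def2-SVP and 14.2 kcal/mol at B3LYP-D3(BJ)/def2-TZVP: it moves by -0.6 kcal/mol. Of its class 30 steps are computed alike: for them that move has a median of -0.7 kcal/mol, and eight of ten lie between -1.2 kcal/mol and -0.4 kcal/mol: this step lies inside that span. What to allow for on a next step of this class computed alike: 0.5 kcal/mol around the barrier at B3LYP-D3(BJ)/def2-SVP with the class's median added, as in eight of ten or more of these steps. For this step the sum is 14.1 kcal/mol and the barrier at B3LYP-D3(BJ)/def2-TZVP 14.2 kcal/mol: 0.1 kcal/mol apart, within the allowance.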